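Let us begin with what the forecaster had on the board: the two structures, the bonds that change, the level and the medium. It had no number from the calculation, neither an energy nor a distance. Here is the step as drawn: `F/[CH:1]=[CH:5]/[CH:8]=[CH2:4].CN(C)C(=O)C[CH:3]=[O:9]>>CN(C)C(=O)C[C@H:3]1[C@H:1](F)[CH:5]=[CH:8][CH2:4][O:9]1`. The step drawn here, read from left to right, is a hetero-Diels-Alder reaction of a diene with a heterodienophile. For our labels, partner A is `[CH2:4]=[CH:8]/[CH:5]=[CH:1]/F`, which bears C1, C4, C5 and C8, and partner B is `CN(C)C(=O)C[CH:3]=[O:9]`, which bears C3 and O9.

Reading the drawing, we see C1 carrying the fluorine at one end of the diene chain and C4 as the methylene end at the other. C3 is the aldehyde carbon, and a methylene links it to the dimethylamide group. Two bonds form, C1-C3 and C4-O9. C5-C8 rises to a double bond, while C1-C5, C8-C4 and C3-O9 each drop to a single bond. The product is a six-membered ring holding O9, with C1 and C3 as neighbours.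

Now we follow the forecaster's thinking, from those structures alone. The forecaster reasoned that electrons would flow from the fluorinated diene toward the carbonyl carbon C3. It reasoned that this carbon would attract the diene terminus, so C1-C3 should be well advanced at the transition state. The forecaster thought that O9 would engage only as the ring closes, so C4-O9 should remain the longer of the two. The forecaster judged an aldehyde carbonyl to be a sluggish dienophile on its own. It thought the amide-bearing chain would help only through an inductive pull, and it expected a barrier to match. The forecaster pictured one bond largely formed and the other still distant, and it concluded that the transition state should be central.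

Now we turn to the calculation, starting with the separate molecules. It places the HOMO of partner A at -6.5 eV at B3LYP-D3(BJ)/def2-SVP and the LUMO of partner B at -1.3 eV at B3LYP-D3(BJ)/def2-SVP. The gap from the HOMO of partner A to the LUMO of partner B at B3LYP-D3(BJ)/def2-SVP, 5.2 eV, is smaller than the gap from the HOMO of partner B to the LUMO of partner A at B3LYP-D3(BJ)/def2-SVP, 5.9 eV.

What about the path itself? Here along the path the bonds change in one stage, and the saddle point carries a single imaginary frequency of 557i cm-1. The saddle point is exo, and its reacting atoms form a ring of six.

How high does that saddle point stand? What follows is electronic energy at ωB97M-V/def2-TZVP on geometries from B3LYP-D3(BJ)/def2-SVP in the gas phase, with each barrier counted from the separated molecules, wherever nothing else is named. In the calculation the climb comes out as a 27.7 kcal/mol barrier at ωB97M-V/def2-TZVP//B3LYP-D3(BJ)/def2-SVP in the gas phase, in electronic energy, above the separated molecules. The blind forecast of 27.0 kcal/mol for the barrier in electronic energy above the separated molecules at ωB97M-V/def2-TZVP//B3LYP-D3(BJ)/def2-SVP in the gas phase lies 0.7 kcal/mol under the calculated value and counts as a hit. Beyond the saddle point comes the product, with a -28.9 kcal/mol reaction energy at ωB97M-V/def2-TZVP//B3LYP-D3(BJ)/def2-SVP in the gas phase, in electronic energy, between the separate, relaxed molecules of the two sides.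

Now we draw the geometry of the saddle point on the board. The optimised structure has a C1-C3 distance of 2.05 Å at the transition state. The forecast of 2.05 Å for C1-C3 is exactly the calculated value and counts as a hit. The carbon-oxygen bond shows a C4-O9 distance of 2.02 Å. The forecast of 2.40 Å for C4-O9 is 0.38 Å longer than the calculated value. For comparison, the path ends with a C1-C3 distance of 1.53 Å at the product end of the path and a C4-O9 distance of 1.41 Å. Of the stretching of the two forming bonds in the imaginary mode, C1-C3 makes up 59%.

Next we need a measure for the bonds: the bond orders are of Wiberg's kind, in the IAO basis and the charges are IAO charges, at B3LYP-D3(BJ)/def2-SVP. The two new bonds show a C1-C3 bond order of 0.44 at the transition state and a C4-O9 bond order of 0.36. Along the diene carbons we read a C1-C5 bond order of 1.38, a C5-C8 bond order of 1.42 and a C8-C4 bond order of 1.47. The carbonyl has a C3-O9 bond order of 1.42. C1-C3 stands at 45% of its change in bond order, and C4-O9 stands at 37% of its change in bond order. The two forming bonds have made 41% of their change in bond order on average. The blind forecast that the transition state would be central holds: this is a central transition state.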